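Here is the step, and your job is to name the bonds that break and the bonds that get made: `COC(=O)[C:7]1=[CH:5][C@@H:2]2C[C@@H](C(=O)C(F)(F)F)[C@H:8]1[O:6][C:3]2=O>>COC(=O)[C:7]1=[CH:8][C@H](C(=O)C(F)(F)F)C[CH:2]=[CH:5]1.O=[C:3]=[O:6]`. As drawn, from left to right, this step is a retro-Diels-Alder loss of carbon dioxide from the bicyclic adduct of a 2-pyrone and an alkene. Two bonds break, C2-C3 and C8-O6. What is made? No two atoms that stand apart in the reactant are joined in the products; what you get are double bonds between atoms already bonded. C2-C5 rises to a double bond, C7-C8 rises to a double bond, and O6-C3 rises to a double bond, while C5-C7 drops to a single bond.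

What is the reactant? It is a bicycle with two bridgeheads, C2 and C8, each carrying one hydrogen, and three bridges of two atoms each link them. One bridge is C5 and C7, joined by a double bond, with C5 on C2 and C7 on C8. Another is the lactone bridge, with C3 on C2 and O6 on C8. The third is a methylene group on C2 and, bonded to it, a ring carbon on C8 that bears the trifluoroacetyl group. What sits at the reacting atoms? C7 carries the methyl ester group, C5 carries one hydrogen, and C3 carries a carbonyl oxygen. And the product side? You have two molecules there. One is carbon dioxide, made of C3, O6 and that carbonyl oxygen. The other is a cyclohexadiene, the six-membered carbon ring of the two remaining bridges.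

The two levels differ in how the energy is computed, not in the structures: the geometries are those of B3LYP-D3(BJ)/def2-SVP; a reaction energy is the difference between the separate, relaxed molecules of the two sides; the energies are electronic, in the gas phase. The reaction energy of this step is -4.6 kcal/mol at M06-2X/def2-TZVP, -2.7 kcal/mol at ωB97M-V/def2-TZVP; the shift is +1.9 kcal/mol. For this class (384 counted steps), the shift has its median at +1.8 kcal/mol; +1.4 kcal/mol to +2.4 kcal/mol holds eight of ten; among those counted, this step lies inside that span. For a further step of this class, the reaction energy at ωB97M-V/def2-TZVP is estimated as the one at M06-2X/def2-TZVP plus 1.8 kcal/mol, with a margin of 0.6 kcal/mol (how far that span reaches from its median); the margin tells how well the one level can stand in for the other in this class, not how accurate either is. Worked on this step, -4.6 kcal/mol plus 1.8 kcal/mol makes -2.8 kcal/mol; at ωB97M-V/def2-TZVP the calculation gives -2.7 kcal/mol, 0.1 kcal/mol away, inside the margin.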